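I start with what is drawn. The reactant is `N[C:3](=[O:9])/[C:6](O)=[N:2]\O`. C3 is a carbonyl carbon: it carries O9 by a double bond and an amino group. C3 is joined to C6. C6 carries a hydroxyl group and is doubly bonded to N2. N2 bears a hydroxyl group of its own. So I have a chain of four atoms, O9, C3, C6, N2, with a heteroatom at each end.

The product is `N[c:3]1[o:9][n:2](O)[c:6]1O`. Here O9 and N2 are joined, so a ring of four atoms has closed. I commit to the bond list. N2-O9 forms. The other three links of the chain stay in place as ring bonds. The amino group and both hydroxyl groups stay where they were.

What would one expect from this alone? The forecaster reasoned that both chain ends carry lone pairs and that these filled orbitals would be pushed into contact as the ends meet. It reasoned that the new nitrogen-oxygen link would be weak and that the conjugation of the open chain would be lost. The forecaster concluded that the barrier should be very high for a pericyclic closure. The forecaster judged that the product should lie well above the reactant in energy, so it expected a late transition state with the ring almost shut. It pictured one rotation and closing motion over one saddle, so the path would run in one stage.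

Now I walk the path. I fix my conventions: unless something else is named, an energy here is an electronic energy at B3LYP-D3(BJ)/def2-SVP in the gas phase, and a barrier is counted from the minimum at the reactant end of the path. Also, by bond order is meant the Wiberg bond order in the IAO basis, by charge the IAO charge.

I look at the two chain ends near the start of the stretch. In the calculation, 6% into the stretch of the path in which the bonds change, the electronic energy at B3LYP-D3(BJ)/def2-SVP in the gas phase stands at 73.9 kcal/mol above the minimum at the reactant end of the path; N2-O9 is 2.17 Å long (bond order 0.09).

Where is the top? I find that the transition state comes at 44% of the stretch of the path in which the bonds change. The climb itself comes out as a barrier of 91.6 kcal/mol in electronic energy above the minimum at the reactant end of the path at B3LYP-D3(BJ)/def2-SVP in the gas phase. A second functional on the same geometries returns a barrier of 91.4 kcal/mol in electronic energy above the minimum at the reactant end of the path at ωB97M-V/def2-TZVP//B3LYP-D3(BJ)/def2-SVP in the gas phase.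

Next I ask how the new link stands beyond the top. On the product side, 78% into the stretch of the path in which the bonds change, the electronic energy at B3LYP-D3(BJ)/def2-SVP in the gas phase stands at 86.9 kcal/mol above the minimum at the reactant end of the path; N2-O9 is 1.70 Å long (bond order 0.74).

Now I settle accounts. On the height, the blind forecast of 55.0 kcal/mol for the barrier in electronic energy above the minimum at the reactant end of the path at B3LYP-D3(BJ)/def2-SVP in the gas phase was 36.6 kcal/mol too low. As to where the saddle sits, the blind forecast that the transition state would be late does not hold: judged by how far the bond changes have come, the transition state is central. The forecast that the path would run in one stage holds: the path runs in one stage.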